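`C[CH:4]=[O:2].[H]/[N:3]=[C:1](/C)O`

Two bonds have to be made here: N3-C4 forms and C1-O2 forms. Nothing is broken outright. In the drawn structures C4-O2 drops to a single bond, and C1-N3 drops to a single bond as well. The partners are `C[CH:4]=[O:2]` and `[H]/[N:3]=[C:1](/C)O`, and what they give is `C[CH:4]1[O:2][C:1](C)(O)[NH:3]1`, a ring of four members that carries a methyl group at either carbon and keeps the hydroxyl group on C1. At the saddle point the reacting atoms C1, O2, C4 and N3 form a ring of four atoms.

What has to be known before any height is quoted? From where it is counted, in which kind of energy, and at which level the geometries were found. On that, barriers are counted from the separated molecules; unless something else is named they are given in electronic energy, in the gas phase, at B3LYP-D3(BJ)/def2-SVP.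

How high is the climb at the geometry's own level? The optimised structures yield a barrier in electronic energy above the separated molecules at B3LYP-D3(BJ)/def2-SVP in the gas phase that comes to 33.4 kcal/mol.

A sceptic then asks what the same structures say once the dispersion term is left out. The single points then show a barrier in electronic energy above the separated molecules at B3LYP/def2-SVP//B3LYP-D3(BJ)/def2-SVP in the gas phase that comes to 38.0 kcal/mol. Stated as a difference, at B3LYP-D3(BJ)/def2-SVP, in electronic energy, the D3(BJ) dispersion term lowers the barrier, counted from the separated molecules, by 4.6 kcal/mol.

Does the number stay put when both the functional and the basis set are exchanged? With the next level in the series, the calculation finds a barrier in electronic energy above the separated molecules at M06-2X/def2-TZVP//B3LYP-D3(BJ)/def2-SVP in the gas phase that comes to 36.7 kcal/mol. As for the shift, set against B3LYP-D3(BJ)/def2-SVP, M06-2X/def2-TZVP//B3LYP-D3(BJ)/def2-SVP raises the barrier, counted from the separated molecules, by 3.2 kcal/mol, both in electronic energy in the gas phase.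

One level remains to be asked about, again as single points on the same set of geometries. Here the computed value is a barrier in electronic energy above the separated molecules at ωB97M-V/def2-TZVP//B3LYP-D3(BJ)/def2-SVP in the gas phase that comes to 35.3 kcal/mol. Against the starting value, set against B3LYP-D3(BJ)/def2-SVP, ωB97M-V/def2-TZVP//B3LYP-D3(BJ)/def2-SVP raises the barrier, counted from the separated molecules, by 1.8 kcal/mol, both in electronic energy in the gas phase.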